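`CC(C)/[CH:1]=[S+:6]/[O-:7].C[C:3]#[C:9]C(F)F`

When only the group on C9 changes, what else changes along with the barrier of this ring closure?

I start with the drawing, and I take the difluoromethyl member as my model: `CC(C)/[CH:1]=[S+:6]/[O-:7].C[C:3]#[C:9]C(F)F>>CC(C)[C@H:1]1[S:6][O:7][C:9](C(F)F)=[C:3]1C`. Two bonds form, C1-C3 and O7-C9. C1-S6 is drawn double on the left and single on the right. C3-C9 is drawn triple on the left and double on the right. In the product, C1, S6, O7, C9 and C3 make a ring of five atoms. I write that ring down and move on. At the transition state the reacting atoms form a ring of five atoms as well, in all four members.

Now the differences. The partner `CC(C)/[CH:1]=[S+:6]/[O-:7]` is the same molecule throughout. C3 carries a methyl group throughout. That leaves the four alkynes: `C[C:3]#[C:9]C(F)F`, `C[C:3]#[C:9]Br`, `C[C:3]#[C:9]CO` and `C[C:3]#[C:9]CC#N`. The varied group sits directly on C9, one of the two carbons that take a new bond. In each product it stays on C9, and C9 is bonded to O7.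

I sort the members by the atom bound to C9. In the bromo member that atom is bromine. In the difluoromethyl, hydroxymethyl and cyanomethyl members it is a carbon. Those three differ on that carbon: it bears two fluorines, a hydroxyl group or a cyano group. That is all the drawing tells me.

I need energies now. Unless the sentence names something else, read every energy as electronic energy at ωB97M-V/def2-TZVP on geometries from B3LYP-D3(BJ)/def2-SVP in the gas phase and every barrier as measured from the complex of the two partners.

How high is the climb? I set the members side by side in pairs. The barrier in electronic energy above the complex of the two partners at ωB97M-V/def2-TZVP//B3LYP-D3(BJ)/def2-SVP in the gas phase for the difluoromethyl member, 25.3 kcal/mol, and that for the bromo member, 26.1 kcal/mol, are about the same. For the other pair, the barrier in electronic energy above the complex of the two partners at ωB97M-V/def2-TZVP//B3LYP-D3(BJ)/def2-SVP in the gas phase for the cyanomethyl member, 25.5 kcal/mol, is lower than that for the hydroxymethyl member, 26.7 kcal/mol. Across the four, I note a range of 1.4 kcal/mol between the lowest and the highest value of the barrier in electronic energy above the complex of the two partners at ωB97M-V/def2-TZVP//B3LYP-D3(BJ)/def2-SVP in the gas phase in the series. Beside it I put a range of 0.8 kcal/mol between the lowest and the highest value of the barrier in electronic energy above the complex of the two partners at B3LYP-D3(BJ)/def2-SVP in the gas phase in the series.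

Now I take one quantity at a time and lay it next to those barriers. I begin with the whole step. How much energy does the ring closure release between its two ends? In rising order of the reaction energy in electronic energy between the minima at the two ends of the path at ωB97M-V/def2-TZVP//B3LYP-D3(BJ)/def2-SVP in the gas phase: the bromo member, -53.9 kcal/mol; the difluoromethyl member, -48.4 kcal/mol, and the cyanomethyl member, -47.7 kcal/mol, about the same; the hydroxymethyl member, -45.2 kcal/mol.

Next comes the geometry of the saddle point. I look at the two new bonds separately. How long is C1-C3 there? In rising order of the length of C1-C3 at the transition state: the hydroxymethyl member, 2.13 Å; the cyanomethyl member, 2.26 Å, and the difluoromethyl member, 2.27 Å, about the same; the bromo member, 2.31 Å. And how long is O7-C9? In rising order of the length of O7-C9 at the transition state: the difluoromethyl member, 2.11 Å, and the cyanomethyl member, 2.13 Å, and the bromo member, 2.14 Å, about the same; the hydroxymethyl member, 2.30 Å.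

A length is one measure. Bond orders give me another, and charges a third. For both, the bond orders are of Wiberg's kind, in the IAO basis and the charges are IAO charges, at B3LYP-D3(BJ)/def2-SVP.

Where on the path does the saddle point stand? The transition state is early in all four members. How far has C1-C3 come by then? In rising order of the share of its change in bond order that C1-C3 has made at the transition state: the bromo member, 30%, and the cyanomethyl member, 33%, and the difluoromethyl member, 33%, about the same; the hydroxymethyl member, 40%. I take O7-C9 member by member. O7-C9 has made 28% of its change in bond order at the transition state of the difluoromethyl member, and O7-C9 has made 26% of its change in bond order at the transition state of the bromo member. Then O7-C9 has made 23% of its change in bond order at the transition state of the hydroxymethyl member, and O7-C9 has made 27% of its change in bond order at the transition state of the cyanomethyl member. I stop at the bromo member and put its two new bonds side by side. C1-C3 and O7-C9 are about equally far along at the transition state of the bromo member.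

Now the charges. C9 carries the varied group and C3 carries the methyl group, and I read each atom across the members. What charge sits on C9 at the saddle point? In rising order of the charge on C9 at the transition state: the bromo member, -0.12 e; the difluoromethyl member, -0.01 e; the cyanomethyl member, 0.03 e, and the hydroxymethyl member, 0.03 e, about the same. And what charge sits on C3? In rising order of the charge on C3 at the transition state: the bromo member, -0.09 e, and the cyanomethyl member, -0.08 e, and the hydroxymethyl member, -0.08 e, about the same; the difluoromethyl member, -0.05 e.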